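Take the drawing first: `c1ccc([N+:5](=[CH2:4])[O-:9])cc1.N#C/[CH:3]=[CH:2]\C#N>>N#C[C@H:3]1[CH2:4][N:5](c2ccccc2)[O:9][C@H:2]1C#N`. On the left, C4 is a bare methylene end, doubly bonded to N5. N5 carries a formal positive charge, a phenyl group and O9, which carries the formal negative charge. In the partner, C3 and C2 are joined by a double bond, and each carries one cyano group. Which bonds have to change? C4-C3 forms and O9-C2 forms, so a five-membered ring closes. C4-N5 drops to a single bond, and C3-C2 drops to a single bond.

The step drawn here, read from left to right, is a 1,3-dipolar cycloaddition of a nitrone to an alkene.

What might you expect from these structures? The forecaster reasoned that the dipole would donate into the empty orbital of the alkene. It reasoned that both cyano groups would lower that orbital and ease the barrier. The phenyl group on nitrogen should stabilize the dipole and slow the step slightly. The forecaster reasoned that two new single bonds would replace the pi systems and release energy. The neighbouring cyano-bearing centres should temper that gain, and the lost conjugation of the dipole should cost something too.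

So how high is the climb? Unless something else is named, an energy here is an electronic energy at ωB97M-V/def2-TZVP on geometries from B3LYP-D3(BJ)/def2-SVP in the gas phase and a barrier is counted from the separated molecules. The calculation gives a barrier of 3.4 kcal/mol in electronic energy above the separated molecules at ωB97M-V/def2-TZVP//B3LYP-D3(BJ)/def2-SVP in the gas phase. The blind forecast of 15.0 kcal/mol for the barrier in electronic energy above the separated molecules at ωB97M-V/def2-TZVP//B3LYP-D3(BJ)/def2-SVP in the gas phase proved 11.6 kcal/mol too high.

Now walk through the kinds of energy. Next on the ladder comes a barrier of 4.9 kcal/mol in electronic energy with zero-point energy above the separated molecules at ωB97M-V/def2-TZVP//B3LYP-D3(BJ)/def2-SVP in the gas phase. Enthalpy brings a barrier of 4.3 kcal/mol in enthalpy above the separated molecules at ωB97M-V/def2-TZVP//B3LYP-D3(BJ)/def2-SVP in the gas phase. Harmonic free energy comes to a barrier of 17.6 kcal/mol in free energy (harmonic, 1 atm) above the separated molecules at ωB97M-V/def2-TZVP//B3LYP-D3(BJ)/def2-SVP in the gas phase. Grimme's treatment of the low modes yields a barrier of 18.4 kcal/mol in free energy (low modes after Grimme, 1 atm) above the separated molecules at ωB97M-V/def2-TZVP//B3LYP-D3(BJ)/def2-SVP in the gas phase.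

What is a standard state? It is the reference concentration at which every dissolved molecule is taken to stand when its free energy is quoted. With that change of reference you arrive at a barrier of 16.5 kcal/mol in free energy (low modes after Grimme, 1 M) above the separated molecules at ωB97M-V/def2-TZVP//B3LYP-D3(BJ)/def2-SVP in the gas phase. Its harmonic counterpart stands at a barrier of 15.7 kcal/mol in free energy (harmonic, 1 M) above the separated molecules at ωB97M-V/def2-TZVP//B3LYP-D3(BJ)/def2-SVP in the gas phase.

Where do you start counting? A second starting point gives a barrier of 11.4 kcal/mol in electronic energy above the complex of the two partners at ωB97M-V/def2-TZVP//B3LYP-D3(BJ)/def2-SVP in the gas phase. The same zero carries a barrier of 13.3 kcal/mol in free energy (low modes after Grimme, 1 M) above the complex of the two partners at ωB97M-V/def2-TZVP//B3LYP-D3(BJ)/def2-SVP in the gas phase. How far apart do the two zeros lie? Counted from the complex of the two partners the barrier in electronic energy at B3LYP-D3(BJ)/def2-SVP in the gas phase is 10.9 kcal/mol higher than counted from the separated molecules. One caution: in a basis of this size each partner borrows the other's basis functions once the two are close, which lowers the complex and the transition state by a few kcal/mol against the separated molecules (basis-set superposition).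

And where does the step lead? You first get a -17.2 kcal/mol reaction energy in electronic energy between the minima at the two ends of the path at B3LYP-D3(BJ)/def2-SVP in the gas phase. The single-point energies show a -24.9 kcal/mol reaction energy in electronic energy between the minima at the two ends of the path at ωB97M-V/def2-TZVP//B3LYP-D3(BJ)/def2-SVP in the gas phase. The separated molecules show a -33.2 kcal/mol reaction energy in electronic energy between the separate, relaxed molecules of the two sides at ωB97M-V/def2-TZVP//B3LYP-D3(BJ)/def2-SVP in the gas phase. The blind forecast of -30.0 kcal/mol for the reaction energy in electronic energy between the separate, relaxed molecules of the two sides at ωB97M-V/def2-TZVP//B3LYP-D3(BJ)/def2-SVP in the gas phase proved 3.2 kcal/mol too high.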